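Which bonds have to be made and broken to get from the two molecules to the product in `C[c:10]1[n:2][n:6][cH:7][n:11][n:5]1.CS[C:1](C)=[CH2:3]>>CS[C@:1]1(C)[C@@H:7]2[N:6]=[N:2][C@@:10](C)([N:5]=[N:11]2)[CH2:3]1`?

The step drawn here, read from left to right, is a Diels-Alder reaction of an azine with an alkene.

Two bonds have to be made: C10-C3 forms and C7-C1 forms. None has to be broken outright: every pair of atoms bonded in the reactants stays bonded in the product, and seven bonds change order.

Take the molecules in turn. The azine `C[c:10]1[n:2][n:6][cH:7][n:11][n:5]1` is a six-membered ring of four nitrogen atoms and two carbon atoms, running C10, N2, N6, C7, N11, N5 and back to C10. Its two carbon atoms lie across the ring from each other: C10 bears a methyl group and C7 bears a hydrogen. The nitrogen atoms stand in two neighbouring pairs, N2 with N6 and N5 with N11. The alkene `[CH2:3]=[C:1](C)SC` has its double bond between C1 and C3. C1 bears a methyl group and a methylthio group, attached through sulfur, and C3 is a methylene end with two hydrogens. As drawn, the methylene end C3 joins C10, the carbon with the methyl group, and C1, the carbon with the methylthio group, joins C7, the carbon with the hydrogen.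

C3-C1 drops to a single bond. In the azine ring, C10-N2, C10-N5, N6-C7 and N11-C7 each drop to a single bond, while N2-N6 and N5-N11 each rise to a double bond.

The product `CS[C@@:1]1(C)[CH2:3][C@:10]2(C)[N:5]=[N:11][C@H:7]1[N:6]=[N:2]2` is a bicyclic cage of three six-membered rings, with C10 and C7 as the two bridgeheads and N2-N6, N5-N11 and C3-C1 as the three bridges between them. C10 now bears its methyl group, N2, N5 and C3; C7 bears its hydrogen, N6, N11 and C1; C1 has four single bonds, to its methyl group, its methylthio group, C3 and C7.

Counted from the separated molecules; in this class two molecules meet at the saddle point; all at B3LYP-D3(BJ)/def2-SVP in the gas phase, the geometries and harmonic frequencies too. Added here is the change in zero-point energy, the energy that a molecule's vibrations keep even at absolute zero. 10.3 kcal/mol in electronic energy, 12.1 kcal/mol with zero-point energy: a correction of +1.8 kcal/mol. In the 223 reactions counted for this class the median correction is +1.8 kcal/mol, four in five from +1.5 kcal/mol to +2.1 kcal/mol. For a further reaction of the class: its electronic barrier plus 1.8 kcal/mol, margin 0.3 kcal/mol: enough in at least four of five counted reactions. 10.3 kcal/mol plus 1.8 kcal/mol makes 12.1 kcal/mol; computed: 12.1 kcal/mol; the gap, 0.0 kcal/mol, lies inside the margin.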